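Start with the reacting atoms as drawn in `CC(=O)[N-:4][N+:5](C)=[CH2:2].Cl[C:9]#[CH:3]>>CC(=O)[N:4]1[N:5](C)[CH2:2][CH:3]=[C:9]1Cl`: N4 carries the negative formal charge and an acetyl group, and its neighbour N5 carries the positive formal charge and a methyl group. The step drawn here, read from left to right, is a 1,3-dipolar cycloaddition of an azomethine imine to an alkyne. In the azomethine imine `CC(=O)[N-:4][N+:5](C)=[CH2:2]`, C2 is a methylene end, double-bonded to N5, with two hydrogens on it. The alkyne `Cl[C:9]#[CH:3]` has a chlorine on C9 and one hydrogen on C3. The ends pair up like this: C2 bonds to C3, and N4 bonds to C9, the chlorine-bearing carbon. Two bonds form, C2-C3 and N4-C9. C2-N5 drops to a single bond. C3-C9, a triple bond in the alkyne, is a double bond in the product `CC(=O)[N:4]1[N:5](C)[CH2:2][CH:3]=[C:9]1Cl`. That product is a five-membered ring made of N4, N5, C2, C3 and C9, drawn with no formal charge on either nitrogen. The acetyl-bearing N4 and the chlorine-bearing C9 are ring neighbours, and the ring's carbon-carbon double bond runs between C3 and C9. No structure was relaxed in a solvent model: each such model acts on the gas-phase geometries as they are; each barrier stands above the separated molecules; the barriers told here are electronic energies, all at B3LYP-D3(BJ)/def2-SVP. From the gas phase to a conductor-like polarizable continuum model of acetonitrile this step's barrier goes from 7.9 kcal/mol to 9.6 kcal/mol; the shift with the change of medium is +1.7 kcal/mol. In the class as counted, 187 steps, the shifts centre on a median of +3.1 kcal/mol, with eight of ten inside +1.7 kcal/mol to +5.7 kcal/mol; this step is one of the counted; it lies at the lower edge of that span. When a further step of the class is taken up, its barrier in the gas phase plus 3.1 kcal/mol stands for the one in the conductor-like model of acetonitrile, plus or minus 2.6 kcal/mol, the farthest that the span runs from its median; such a margin leaves the continuum model's own error aside; with 2.6 kcal/mol of margin on 3.1 kcal/mol, eight cases of ten share the sign of the shift, while its size runs from +1.7 kcal/mol to +5.7 kcal/mol. On the present step 7.9 kcal/mol plus 3.1 kcal/mol comes out at 11.0 kcal/mol, while the conductor-like model of acetonitrile gives 9.6 kcal/mol; the two lie 1.4 kcal/mol apart, inside the margin; had nothing been added, 1.7 kcal/mol would lie between the two.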